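Which bonds change in `C/[N:5]=[N+:8](\C)[N-:7]C(=O)C(F)(F)F.C[C:9](CC#N)=[CH2:6]>>C[N:5]1[N:8](C)[N:7](C(=O)C(F)(F)F)[C@:9](C)(CC#N)[CH2:6]1`, and how far does this step's barrier depend on the kind of calculation behind it?

The step drawn here, read from left to right, is a 1,3-dipolar cycloaddition of an azimine to an alkene. Two bonds have to be made: N5-C6 forms and N7-C9 forms. Nothing has to be broken outright. Two double bonds are touched instead: N5-N8 drops to a single bond, and C6-C9 drops to a single bond.

Take the azimine `C/[N:5]=[N+:8](\C)[N-:7]C(=O)C(F)(F)F` from one end to the other. It is a chain of three nitrogen atoms. N5 stands at one end, carries a methyl group and is doubly bonded to the middle atom, N8. N8 carries the formal positive charge and a second methyl group. N7, at the other end, is singly bonded to N8, carries the formal negative charge and bears a trifluoroacetyl group, whose carbonyl carbon sits directly on this reacting nitrogen.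

The alkene `[CH2:6]=[C:9](C)CC#N` has two different ends. C6 is a bare methylene end with two hydrogens. C9 is the disubstituted end: it carries a methyl group and a cyanomethyl group, with the cyano group one methylene away from C9.

The pairing is read off the labels: N5, the methyl-bearing end of the chain, meets the methylene end C6, and N7, the acylated end, meets the disubstituted end C9.

In the product the two new bonds close a saturated five-membered ring of N5, N8, N7, C9 and C6, with three nitrogen atoms in a row and no formal charge left on any of them. C9 is now a stereocentre.

Counted from the separated molecules: electronic energies, gas phase, geometries from B3LYP-D3(BJ)/def2-SVP throughout. This step's numbers are for its endo transition state. This step's barrier reads 17.8 kcal/mol at B3LYP/def2-SVP and 6.8 kcal/mol at B3LYP-D3(BJ)/def2-SVP, a move by -11.0 kcal/mol. The class's own record, 162 steps computed alike: a median move of -10.3 kcal/mol, eight of ten from -11.6 kcal/mol to -8.5 kcal/mol: this step lies inside that span. In eight of ten or more of these steps the class's median, added to the barrier at B3LYP/def2-SVP, gave the barrier at B3LYP-D3(BJ)/def2-SVP to within 1.8 kcal/mol: on a next step of the class computed alike allow for that much. On this step itself 17.8 kcal/mol with the median added gives 7.5 kcal/mol, 0.7 kcal/mol from the 6.8 kcal/mol at B3LYP-D3(BJ)/def2-SVP: within that allowance; without the median added the miss is 11.0 kcal/mol; this step is one of the 162 steps counted. On the same geometries the more reliable ωB97M-V/def2-TZVP gives this step a barrier of 15.9 kcal/mol.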